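In `C1N(CCc2c(-c3[c:9]c(OC[CH:6]=[CH2:1])c(O)cc13)cccc2)C>>c12-c3ccccc3CCN(C)Cc1cc(c1OC[CH:6][CH2:1][c:9]12)O`, C9 is an aromatic ring carbon that carries the unpaired electron and no hydrogen. One ring neighbour of C9 bears the allyl ether oxygen, and the other bears the second aryl ring. A hydroxy group stands on the aromatic carbon next to the one bearing that ether oxygen. The nitrogen with its methyl group lies in another ring and is bonded to no reacting atom. In the allyl group, the oxygen is joined to a methylene carbon, that carbon is joined to C6, and C6 is doubly bonded to the terminal carbon C1. The drawing shows an attack of an aryl radical on an allyl group that makes a six-membered ring. As drawn, C1-C9 forms and C1-C6 falls to a single bond. The new ring contains C9, the aromatic carbon bearing oxygen, the oxygen, the methylene carbon, C6 and C1. In the product, the unpaired electron stands on C6.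

What do the two changing bonds look like at the transition state? The calculation places C1-C9 at 2.34 Å in the transition state, with a C1-C6 length of 1.35 Å at the saddle point beside it. For comparison, the alkene bond appears as C1-C6 at 1.32 Å at the path's reactant end and as C1-C6 at 1.48 Å at the path's product end. The new bond in the product measures C1-C9 at 1.52 Å at the path's product end.

How large is the barrier, and where does the step finish? For the energies, counting starts at the starting minimum, with gas-phase free energy (Grimme's treatment of low modes, at 298 K and 1 atm). The energies and coordinates are those of OrbMol v2, a neural network potential. This ring closure has a 6.1 kcal/mol barrier. The balance of the step is a reaction energy of -35.8 kcal/mol, between the path's two minima. The barrier is that of one starting conformer. The potential approximates ωB97M-V with def2-TZVPD.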